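In the reaction drawn as `Clc1ccccc1[C:9]#[N+:6][O-:7].FC(F)(F)[C:5]#[CH:8]>>FC(F)(F)[c:5]1[o:7][n:6][c:9](-c2ccccc2Cl)[cH:8]1`, the groups on the reacting carbons can be read straight from the labels. C9 carries a chlorophenyl ring, whose chlorine sits on the ring carbon next to the point of attachment. C9 is triply bonded to N6, which bears a formal positive charge, and N6 is joined to O7, which bears a formal negative charge. On the alkyne, C5 carries the trifluoromethyl group, C8 carries a hydrogen, and C5 and C8 are triply bonded. On the right of the arrow each of these groups stays where it was: the chlorophenyl ring on C9, the trifluoromethyl group on C5, the hydrogen on C8.

The product holds a five-membered ring. Its members run C5, O7, N6, C9, C8 and back to C5. Two bonds form, C9-C8 and O7-C5. The new links join the alkyne carbons to the two ends of the chain C9, N6, O7: C9, with its chlorophenyl ring, meets C8, and O7 meets C5, the carbon bearing the trifluoromethyl group. N6-O7, C9-N6 and C8-C5 stand on both sides of the arrow and are ring bonds in the product.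

As drawn, from left to right, this step is a 1,3-dipolar cycloaddition of a nitrile oxide to an alkyne.

Heights and positions along the path lie outside what a drawing shows, and for these the account turns to the calculation. For the numbers that come, unless something else is named, an energy here is an electronic energy at B3LYP-D3(BJ)/def2-SVP in the gas phase and a barrier is counted from the complex of the two partners. In the same way, by bond order is meant the Wiberg bond order in the IAO basis. The path has a single stage.

Turn to the bonds that the drawing marks as new, C9-C8 and O7-C5: once 25% of the stretch of the path in which the bonds change lies behind, the electronic energy at B3LYP-D3(BJ)/def2-SVP in the gas phase has come to 14.6 kcal/mol above the complex of the two partners; C9-C8 measures 2.23 Å (bond order 0.25), O7-C5 measures 2.30 Å (0.19).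

Where does the transition state lie? The transition state comes at 26% of the stretch of the path in which the bonds change.

How high is the barrier to reach it? The calculation gives a 14.6 kcal/mol barrier in electronic energy above the complex of the two partners at B3LYP-D3(BJ)/def2-SVP in the gas phase. Beside it stands a 16.2 kcal/mol barrier in electronic energy above the complex of the two partners at ωB97M-V/def2-TZVP//B3LYP-D3(BJ)/def2-SVP in the gas phase.

How far have the two forming bonds come at this transition state? Early or late is judged here by the bond orders: on average the two forming bonds have come 20% of their way at the transition state (early under 40%, late over 60%), which makes it early; the place on the way, in per cent of the stretch, is a second measure.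

Then the same two bonds, C9-C8 and O7-C5, are read again: once 77% of the stretch of the path in which the bonds change lies behind, the electronic energy at B3LYP-D3(BJ)/def2-SVP in the gas phase has come to 29.1 kcal/mol below the complex of the two partners; C9-C8 measures 1.59 Å (bond order 1.03), O7-C5 measures 1.77 Å (0.80).

The path goes on beyond the point at 77% of that stretch: the energy there is still 45.0 kcal/mol above the minimum at the product end of the path. For the whole step the calculation has a -74.1 kcal/mol reaction energy in electronic energy between the minima at the two ends of the path at B3LYP-D3(BJ)/def2-SVP in the gas phase.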